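`C[C:6](=O)[O:3][C:2](O)=[C:1]=N`

The question is what barrier this step has in two kinds of calculation, where it stands among steps of its class, and what carries over to a next step of that class. On the reacting atoms of the reactant sit an acetyl group, joined through its carbonyl carbon C6 to the oxygen O3, and a hydroxyl group on C2, while C1 carries a doubly bonded nitrogen that bears one hydrogen: `C[C:6](=O)[O:3][C:2](O)=[C:1]=N>>[H]/N=[C:1](/[C:6](C)=O)[C:2](O)=[O:3]`. Sorted by what happens to the bonds, this step stands with steps that start from one molecule, from a public data set, recomputed alike, in which likewise a carbon-carbon bond forms, a carbon-oxygen bond breaks, a carbon-oxygen single bond becomes a double bond and a carbon-carbon double bond becomes a single bond. For the class it counts which bonds change and which of them share an atom, nothing else in the molecule; no member has more than 10 non-hydrogen atoms. The reactant is a ketenimine: C2 is doubly bonded to C1, and C1 is doubly bonded to nitrogen and bears no hydrogen. O3 is the singly bonded link between C2 and C6, and C6 also bears a methyl group and a carbonyl oxygen. The acetyl group passes from O3 to C1. C1-C6 forms and C6-O3 breaks. C2-O3 rises to a double bond, and C2-C1 drops to a single bond. At the saddle point the reacting atoms C1, C2, O3 and C6 form a ring of four atoms. New in the product is a carboxylic acid group on C2, with O3 as its carbonyl oxygen, and C1 now bears that group, the acetyl group and the imine nitrogen. On geometries from B3LYP-D3(BJ)/def2-SVP throughout: electronic energies in the gas phase, with barriers from the minimum at the reactant end of the path. The barrier of this step: 39.2 kcal/mol at B3LYP-D3(BJ)/def2-SVP; 41.2 kcal/mol at ωB97M-V/def2-TZVP; the move, +2.0 kcal/mol. The 82 steps of its class computed alike show +1.4 kcal/mol in the median for that change, eight of ten between -0.2 kcal/mol and +2.8 kcal/mol: this step lies inside that span. Here the allowance outweighs the class's median move, +1.4 kcal/mol; what carries over to a next step computed alike is the barrier at B3LYP-D3(BJ)/def2-SVP plus the class's median, with an allowance of 1.6 kcal/mol, as an estimate of the barrier at ωB97M-V/def2-TZVP: it held in eight of ten or more of these steps. With nothing added this step's barriers at B3LYP-D3(BJ)/def2-SVP and at ωB97M-V/def2-TZVP lie 2.0 kcal/mol apart; the class's median added gives a sum of 40.6 kcal/mol, 0.6 kcal/mol away: within the allowance. This step is one of the 82 steps counted.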